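`CN(C)C(=O)[CH:5]=[N+:2]=[N-:7].C[C:3]#[C:9]Br>>CN(C)C(=O)[C@H:5]1[N:2]=[N:7][C:3](C)=[C:9]1Br`

`COC(=O)[CH:5]=[N+:2]=[N-:7].C[C:3]#[C:9]Br>>COC(=O)[C@H:5]1[N:2]=[N:7][C:3](C)=[C:9]1Br`

The two reactions drawn here belong to one class: read from left to right, each is a 1,3-dipolar cycloaddition of a diazo compound to an alkyne.

In both reactions the diazo unit C5, N2, N7 meets the same alkyne. C5 carries one hydrogen and the varied group, N2 bears the formal positive charge and N7 the formal negative charge. The alkyne, bromopropyne, has a methyl group on C3 and a bromine atom on C9. Two new bonds form, C5-C9 and N7-C3, and these close the ring; no bond breaks. C5-N2 drops to a single bond, and the triple bond C9-C3 becomes a double bond. The dimethylcarbamoyl member carries a dimethylcarbamoyl group on C5, a carbonyl carbon joined to a nitrogen atom with two methyl groups; the methoxycarbonyl member carries a methoxycarbonyl group there, a carbonyl carbon joined to an oxygen atom with one methyl group. This group is the one change between the members, and it sits directly on C5, an atom that gains a bond. Each product is a neutral five-membered ring of C5, N2, N7, C3 and C9, with a double bond N2-N7 and a double bond C9-C3. C5 in the ring is a stereocentre bearing hydrogen and the carbonyl group, C3 keeps its methyl and C9 its bromine.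

Each structure is the one optimised in the gas phase, and the solvent model is laid on it by a single point; all barriers here are electronic energies from one level, B3LYP-D3(BJ)/def2-SVP; a barrier means, for both members, the height above the separated molecules; two barriers that lie 1.0 kcal/mol or less apart count as too close to call. In the gas phase the calculation gives 15.1 kcal/mol for the dimethylcarbamoyl member and 16.3 kcal/mol for the methoxycarbonyl member; between the two lies a gap of 1.2 kcal/mol, the dimethylcarbamoyl member being the lower. The dimethylcarbamoyl member comes to a barrier of 16.3 kcal/mol in a conductor-like polarizable continuum model of acetonitrile, the methoxycarbonyl member to one of 17.8 kcal/mol; between the two lies a gap of 1.5 kcal/mol, the dimethylcarbamoyl member being the lower. Between the gas phase and the conductor-like model of acetonitrile the two barriers move by +1.2 kcal/mol (the dimethylcarbamoyl member) and +1.5 kcal/mol (the methoxycarbonyl member); taken as the methoxycarbonyl member's barrier less the dimethylcarbamoyl member's, the gap is +1.2 kcal/mol in the gas phase and +1.5 kcal/mol in the conductor-like model of acetonitrile, a move of 0.3 kcal/mol. Among 326 counted pairs that 312 reactions of the class form, the sizes of the moves have these medians: 1.5 kcal/mol for a barrier, 0.6 kcal/mol for a gap; for eight of ten gaps the move is 1.4 kcal/mol or less; 225 of the pairs have a gap that is called in the gas phase: in the conductor-like model of acetonitrile the order is kept in 203 of these, turned round in 1 and too close to call in 21; the count holds this pair too. With a further pair of the class in view, the gap in the conductor-like model of acetonitrile is usually found within 1.4 kcal/mol of the gap in the gas phase; a single barrier is another matter: its median move, 1.5 kcal/mol, is at least twice the gap's, 0.6 kcal/mol; these numbers are on the change of medium alone, not on how true the continuum model is. Worked on this pair: a move of 0.3 kcal/mol, within the 1.4 kcal/mol that eight of ten keep; the dimethylcarbamoyl member has the lower barrier in the gas phase and in the conductor-like model of acetonitrile alike: the order holds.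

How often such an estimate holds was counted on some computed cases of the class; for further cases it may hold less often.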